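Every bond survives this step, and start and end are drawn alike. Only the arrangement around an amide changes. A neural network potential named OrbMol v2 yielded both geometries and energies. I have a set of amides to read, and I take them in turn. Each shows a turn about the bond from carbon to nitrogen in an N-aryl amide.

Compound P first: `Cc1[c:6]([C:1](=[O:2])[N:3]([CH3:5])[c:4]2ccccc2)nn(c1-c1ccc(Br)cc1)-c1ccc(Cl)cc1Cl`. Its carbonyl carbon C1 hangs on C6 of a pyrazole ring. That ring also carries a methyl group, a bromophenyl group and, on a ring nitrogen, a dichlorophenyl group. N3 holds a phenyl ring through C4 and a methyl group, C5. I follow the oxygen and see who shares its side. C5 and C4 of compound P trade places: C5 is on the side of O2 in the first minimum, C4 in the second minimum. C1-N3 of compound P reads 1.43 Å at the saddle, against 1.37 Å in the first minimum and 1.37 Å in the second minimum. C6-C1 of compound P turns as well on the way. N3-C4 of compound P turns as well on the way.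

Compound Q comes next: `[c:12]1(ccccc1)[C:11]([N:7]([CH3:9])[c:8]1c2c(cc(Cl)cc2[nH]c1C(=O)O)Cl)=[O:10]`. Here the amide nitrogen N7 sits on C8 of an indole. The indole has a carboxylic acid on the carbon beside its ring nitrogen, and chlorine atoms on its benzene ring. N7 also holds a methyl group, C9, and the carbonyl carbon C11 leads to a phenyl ring through C12. The side of O10 of compound Q is held by C9 in the first minimum and by C8 in the second minimum. In the first minimum C11-N7 of compound Q is 1.38 Å, at the transition state 1.45 Å, in the second minimum 1.38 Å. C11-C12 of compound Q turns as well on the way.

Last comes compound R: `O=C(/C=C/c1cc[c:13]([C:17](=[O:18])[N:15]([CH3:14])[c:16]2nccs2)cc1)c1c(cc(cc1OC)OC)OC`. A benzene ring bonds at C13 to the carbonyl carbon C17. Its opposite ring carbon carries an unsaturated ketone chain ending in a trimethoxyphenyl ring. N15 holds a methyl group, C14, and a thiazole ring through C16. The side of O18 of compound R is held by C14 in the first minimum and by C16 in the second minimum. C17-N15 of compound R reads 1.46 Å at the transition state, against 1.39 Å in the first minimum and 1.40 Å in the second minimum. The group joined through C13-C17 of compound R turns as well. N15-C16 of compound R turns as well on the way.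

I set the drawings side by side. The molecules differ in more than the groups next to the axis. How do the barriers rank? The zero is the first minimum, in gas-phase electronic energy. I start by reading a barrier of 14.5 kcal/mol for compound P. Each barrier comes from one starting conformer only. The end of compound P lies 4.5 kcal/mol above the start. Turning to the indole, I find a climb of 20.8 kcal/mol to the saddle point for compound Q. The second minimum of compound Q sits 3.5 kcal/mol above the first. OrbMol v2 imitates ωB97M-V/def2-TZVPD. The thiazole amide gives a saddle point 8.8 kcal/mol above the start for compound R. The step of compound R ends 5.0 kcal/mol above its start. Each molecule has one located transition state here, and others may exist. I line the figures up and write down the ranking. The barriers rise in the order compound R, compound P, compound Q.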